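In the step `OC[c:2]1nc[cH:1][n:6][n:9]1.Fc1ccc(C[C:3]#[CH:8])cc1>>OC[c:2]1nc[cH:1][c:3](Cc2ccc(F)cc2)[cH:8]1.[N:6]#[N:9]`, two bonds have to be made, C2-C8 and C1-C3, and two have to be broken, C2-N9 and N6-C1. The ring of `OC[c:2]1nc[cH:1][n:6][n:9]1` is six-membered and holds three nitrogen atoms. N6 and N9 are neighbours in it. C2 is bonded to N9 and bears the hydroxymethyl group, and C1 is bonded to N6 and bears a hydrogen atom. The third nitrogen atom carries no label; it stands bonded to C2, and the unlabelled ring carbon stands between it and C1. In `[CH:8]#[C:3]Cc1ccc(F)cc1` the triple bond joins C3, which bears the fluorobenzyl group, to C8, which bears a hydrogen atom.

As drawn, C8, the alkyne carbon with the hydrogen atom, joins C2, the ring carbon with the hydroxymethyl group, and C3 joins C1. N6 and N9 leave as `N#N`. The ring of `OC[c:2]1[cH:8][c:3](Cc2ccc(F)cc2)[cH:1]cn1` is six-membered and holds one nitrogen atom. In that ring C8 stands between C2 and C3, and the unlabelled nitrogen atom and ring carbon of the starting ring are both still there.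

The step drawn here, read from left to right, is a Diels-Alder reaction of a triazine or pyridazine with an alkyne in which dinitrogen leaves in the same kinetic step. From the saddle point the path followed at this level leads down to the aromatic ring and dinitrogen; at the bicyclic adduct's geometry, far below the saddle point, it crosses a nearly flat shelf, falling only a little, without stopping at a minimum: on this path cycloaddition and loss of dinitrogen are one step.

For the energies that come, unless something else is named, barriers are counted from the complex of the two partners and given in electronic energy, in the gas phase, at B3LYP-D3(BJ)/def2-SVP. For the bonds, bond orders are Wiberg bond orders in the IAO basis.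

Where on the path does the transition state lie? The transition state is reached at 13% of the stretch of the path in which the bonds change. In the calculation the climb comes out as a barrier of 27.3 kcal/mol above the complex of the two partners, in electronic energy at B3LYP-D3(BJ)/def2-SVP in the gas phase. Beside it stands a barrier of 28.3 kcal/mol above the complex of the two partners, in electronic energy at ωB97M-V/def2-TZVP//B3LYP-D3(BJ)/def2-SVP in the gas phase.

Take C2-C8 and C1-C3, with C2-N9 and N6-C1 beside them. 13% of the way along the stretch of the path in which the bonds change, the electronic energy at B3LYP-D3(BJ)/def2-SVP in the gas phase lies 27.3 kcal/mol above the complex of the two partners; C2-C8 measures 2.10 Å (bond order 0.37), C1-C3 measures 2.21 Å (0.33), C2-N9 measures 1.39 Å (1.19), N6-C1 measures 1.38 Å (1.28).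

How far have the four bonds come at the transition state? The four forming and breaking bonds have made 21% of their change in bond order at the transition state, on average: by that measure (under 40% early, over 60% late) it is early; where it lies on the way, in per cent of the stretch, is another measure.

Do the bonds change together or one after the other? Along the path C2-C8 and C1-C3 change together, and along the path C2-N9 and N6-C1 change together. As for the two pairs, along the path C2-N9 lags behind C2-C8, and along the path N6-C1 lags behind C1-C3. The path runs in two stages through a single transition state, with no minimum between them.

For the two new carbon-carbon bonds, C2-C8 has made half of its change by 21% of the stretch of the path in which the bonds change, and C1-C3 has made half of its change by 23% of that stretch. For the two bonds to nitrogen, C2-N9 has made half of its change by 75% of that stretch, and N6-C1 has made half of its change by 75% of that stretch.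

Then turn to C2-N9 and N6-C1, the bonds that hold N9 and N6 in the ring. 75% of the way along the stretch of the path in which the bonds change, the electronic energy at B3LYP-D3(BJ)/def2-SVP in the gas phase lies 20.4 kcal/mol below the complex of the two partners; C2-C8 measures 1.49 Å (bond order 1.04), C1-C3 measures 1.50 Å (1.03), C2-N9 measures 1.67 Å (0.73), N6-C1 measures 1.65 Å (0.77). From the point at 75% of that stretch the energy has 68.5 kcal/mol yet to fall to the minimum at the product end of the path. The calculation gives a reaction energy of -88.9 kcal/mol between the minima at the two ends of the path, in electronic energy at B3LYP-D3(BJ)/def2-SVP in the gas phase.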